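What could the forecaster see, and what could it not? It had the structures, the bonds that change, the level, the medium and the question asked. It had no number from the calculation. A drawing gives atoms and connections, and it gives neither distances nor heights. Everything here therefore starts from the drawing, which reads `CC(=O)[C:7]#[N+:1][N-:3]C.[CH2:9]=[CH2:4]>>CC(=O)[C:7]1=[N:1][N:3](C)[CH2:4][CH2:9]1`.

The step drawn here, read from left to right, is a 1,3-dipolar cycloaddition of a nitrile imine to an alkene.

Partner A is `C[N-:3][N+:1]#[C:7]C(C)=O`, which bears N1, N3 and C7, and partner B is `[CH2:9]=[CH2:4]`, which bears C4 and C9.

What can be read off before any reasoning begins? The acetyl group sits on C7 and the methyl group sits on N3, with N1 between them. Two bonds form, C7-C9 and N3-C4, and a five-membered ring closes. C9-C4 drops to a single bond, and C7-N1 drops to a double bond.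

What might a reader of the drawing conclude from this alone? The forecaster reasoned that the acetyl group would pull electron density out of partner A. It mistakenly reasoned that the weakly donating methyl group on N3 should push the same way, though a donor in fact adds electron density to the dipole. It expected partner A to act as the electrophile and partner B as the nucleophile. The forecaster judged that this would help the step along. The forecaster assumed that lost conjugation at the acetyl group would partly offset that help. It expected that partner B, with no activating group of its own, would keep the barrier from dropping very far. From these pulls the forecaster guessed one figure for the barrier.

The geometry came from the same line of thought. The forecaster reasoned that the carbon end of the dipole should be the electrophilic site. It expected the C7-C9 distance at the saddle point to be shorter than the N3-C4 distance. The forecaster reasoned that converting a pi bond and a triple bond into two sigma bonds should release a great deal of energy. It concluded that the saddle point should lie early, with both forming bonds long.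

Each of these claims needs its own quantity before anyone may believe it. The first thing to test is the height of the climb. Here the level is M06-2X/def2-TZVP//B3LYP-D3(BJ)/def2-SVP in the gas phase, energies are told in electronic energy and a barrier is measured from the complex of the two partners, save where something else is named. The calculation gives an 8.4 kcal/mol barrier in electronic energy above the complex of the two partners at M06-2X/def2-TZVP//B3LYP-D3(BJ)/def2-SVP in the gas phase. The blind forecast of 11.0 kcal/mol for the barrier in electronic energy above the complex of the two partners at M06-2X/def2-TZVP//B3LYP-D3(BJ)/def2-SVP in the gas phase proved 2.6 kcal/mol too high.

A barrier speaks only of the way up. What lies at the end of the path? The step as a whole comes with a -69.2 kcal/mol reaction energy in electronic energy between the minima at the two ends of the path at M06-2X/def2-TZVP//B3LYP-D3(BJ)/def2-SVP in the gas phase.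

Next comes the geometry of the saddle point, taken one forming bond at a time. The optimised structure has C7-C9 measuring 2.29 Å at the transition state. The forecast of 2.20 Å for C7-C9 proved 0.09 Å too short, which counts as a hit. And the remaining forming bond? The same structure has N3-C4 measuring 2.61 Å. The forecast of 2.45 Å for N3-C4 proved 0.16 Å too short. How long are these bonds once the ring exists? The calculation has C7-C9 measuring 1.51 Å at the product end of the path and N3-C4 measuring 1.47 Å.

Distances say where the atoms stand. What did it cost to bring them there? The electronic distortion energy of partner B at B3LYP-D3(BJ)/def2-SVP in the gas phase, 1.3 kcal/mol, is smaller than that of partner A, 10.5 kcal/mol. What comes back from the contact of the two distorted partners? The computed answer is an electronic interaction energy of -10.8 kcal/mol between the two distorted partners at the transition state at B3LYP-D3(BJ)/def2-SVP in the gas phase.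

Which pair of frontier orbitals stands closer in energy? The gap from the HOMO of partner B to the LUMO of partner A at B3LYP-D3(BJ)/def2-SVP, 6.0 eV, is smaller than the gap from the HOMO of partner A to the LUMO of partner B at B3LYP-D3(BJ)/def2-SVP, 6.6 eV. Has any charge moved by the time the saddle point is reached? That question needs a definition. Bond orders are Wiberg bond orders in the IAO basis and charges are IAO charges, at B3LYP-D3(BJ)/def2-SVP. With that settled, partner A has taken up 0.03 e of charge at the transition state, and partner B has given up 0.03 e of charge at the transition state.

One question remains: how far have the new bonds come at the saddle point? The structure there shows C7-C9 with a bond order of 0.22 at the transition state and N3-C4 with a bond order of 0.15. C7-C9 stands at 22% of its change in bond order, and N3-C4 stands at 14% of its change in bond order. The two forming bonds have made 18% of their change in bond order on average. The blind forecast that the transition state would be early holds: this is an early transition state.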